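Bonds that change, reading `Fc1ccc([N:8]=[N+:9]=[N-:4])cc1.O=[N+]([O-])[C:6]1=[CH:3]CCC1>>O=[N+]([O-])[C@:6]12CCC[C@H:3]1[N:4]=[N:9][N:8]2c1ccc(F)cc1`: N8-C6 forms, N4-C3 forms, C6-C3 drops to a single bond and N8-N9 drops to a single bond. As drawn, from left to right, this step is a 1,3-dipolar cycloaddition of an azide to an alkene.

Reminder of who is who. N8 carries the fluorophenyl ring, N9 is the central azide nitrogen and N4 the terminal one. C6 carries the nitro group, C3 carries a hydrogen, and both belong to the five-membered carbon ring. In the drawn product, N8, N9, N4, C3 and C6 make up a second five-membered ring, and it shares the C3-C6 edge with the carbon ring. At the transition state, those same five atoms form the reacting ring.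

Now the point of these notes: this one saddle point has one structure, but "the barrier" can be quoted as several different figures. So what exactly am I quoting? Which kind of energy is it, counted from which zero? And how far does the figure move if the structures stay put and only the level of theory changes?

I need a reference setting to start. The setting, unless another is named: electronic energy, ωB97M-V/def2-TZVP//B3LYP-D3(BJ)/def2-SVP, the gas phase, with a barrier measured from the separated molecules. For this saddle point the calculation finds a 14.9 kcal/mol barrier above the separated molecules, in electronic energy at ωB97M-V/def2-TZVP//B3LYP-D3(BJ)/def2-SVP in the gas phase.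

Next question: what do the other levels give on identical geometries? Side by side, keeping the structures of the saddle point and of the minima on both sides as B3LYP-D3(BJ)/def2-SVP gave them, the barrier in electronic energy above the separated molecules in the gas phase is 8.3 kcal/mol at B3LYP-D3(BJ)/def2-SVP, 7.2 kcal/mol at B3LYP-D3(BJ)/6-31G(d), 13.0 kcal/mol at M06-2X/6-311+G(d,p), 17.8 kcal/mol at M06-2X/def2-TZVP and 14.9 kcal/mol at ωB97M-V/def2-TZVP.

Two shifts are worth writing down, both measured against the level that produced the geometries. From B3LYP-D3(BJ)/def2-SVP to M06-2X/6-311+G(d,p)//B3LYP-D3(BJ)/def2-SVP the barrier, counted from the separated molecules, rises by 4.7 kcal/mol; both barriers are in electronic energy in the gas phase. Second one, same starting point: from B3LYP-D3(BJ)/def2-SVP to M06-2X/def2-TZVP//B3LYP-D3(BJ)/def2-SVP the barrier, counted from the separated molecules, rises by 9.5 kcal/mol; both barriers are in electronic energy in the gas phase.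

Last question: where does the step lead, once the new ring is closed? The path ends with a reaction energy that comes to -26.9 kcal/mol between the minima at the two ends of the path, in electronic energy at ωB97M-V/def2-TZVP//B3LYP-D3(BJ)/def2-SVP in the gas phase. The same path has a reaction energy that comes to -21.9 kcal/mol between the minima at the two ends of the path, in electronic energy at B3LYP-D3(BJ)/def2-SVP in the gas phase.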